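`[O-][N+](=O)c1c([c:2]c(c(C(=O)Nc2cc(-c3nc4c(cccc4)s3)ccc2)c1)Cl)OC[CH:6]=[CH2:1]`

C1-C2 has to be made in `[O-][N+](=O)c1c([c:2]c(c(C(=O)Nc2cc(-c3nc4c(cccc4)s3)ccc2)c1)Cl)OC[CH:6]=[CH2:1]>>[CH2:1]1[CH:6]COc2c(cc(C(=O)Nc3cc(ccc3)-c3sc4c(cccc4)n3)c(Cl)[c:2]21)[N+]([O-])=O`. I look for a bond to break and find none as drawn. C1-C6 becomes single. Now the atoms around them. C1 is the terminal methylene carbon of the allyl group, and C6 is its inner carbon. C6 is joined to a methylene carbon, and that carbon is joined to the ether oxygen. The oxygen sits on the ring carbon next to C2. C2 is the radical carbon of the ring, and its other neighbour carries the chlorine. The nitro group stands on the next ring carbon beyond the oxygen. In the product, C2 bears C1, and C6 carries one hydrogen and the open valence. In kind, the step is a closure of a six-membered ring by an aryl radical at an allyl group.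

Two things are open. How far apart are C1 and C2 in the transition state? And how much has C1-C6 stretched there? I take the saddle point now. It has C1-C2 measuring 2.33 Å in the transition structure and C1-C6 at 1.35 Å at the saddle point. Beside that picture I put the reactant, with C1-C6 measuring 1.32 Å at the path's start. For the product I note C1-C2 measuring 1.51 Å at the product end and C1-C6 at 1.48 Å at the end of the path.

The geometry is done. What is the barrier? Now the energies: barriers start from the minimum at the start of the path, in gas-phase electronic energy. The source of the structures and energies is a neural network potential, OrbMol v2. I write down a barrier that comes to 3.7 kcal/mol. Where does the step finish? I close with a reaction energy that comes to -40.6 kcal/mol between the path's two minima. The path was traced from one starting conformer. The potential was built to copy ωB97M-V with def2-TZVPD.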